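Both reactions start from the same nitrone, `CC[N+:4](=[CH2:5])[O-:3]`, with an ethyl group on the positive N4, a methylene end at C5 and the formal negative charge on O3. Its partners are the alkenes `C[C:2](C)=[CH:6]CC#N` and `C[C:2](C)=[CH:6]C(F)(F)F`. In each alkene C2 bears two methyl groups, while C6 bears one hydrogen and the group that varies. Two bonds form, C5-C2 and O3-C6, and C2-C6 drops to a single bond, as does C5-N4. The products are `CC[N:4]1[CH2:5][C:2](C)(C)[C@H:6](CC#N)[O:3]1` and `CC[N:4]1[CH2:5][C:2](C)(C)[C@@H:6](C(F)(F)F)[O:3]1`, each with a five-membered ring. The one change sits directly on C6, an atom that gains a bond. The cyanomethyl group joins C6 through a saturated carbon that bears the cyano group; the trifluoromethyl group joins C6 through a carbon that bears three fluorines.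

The forecaster reasoned that the nitrone would react faster with an alkene whose empty orbital lay lower. The forecaster thought that the trifluoromethyl group would pull electron density strongly out of the double bond from its place on C6. It expected the saturated carbon of the cyanomethyl group to damp the pull of the cyano group. The forecaster judged that differences in the size of the two groups would nearly cancel. The forecaster concluded that the trifluoromethyl member would have the lower barrier and that this direct electronic effect would set the gap between the two.

Energies are given in electronic energy at ωB97M-V/def2-TZVP//B3LYP-D3(BJ)/def2-SVP in the gas phase and a barrier is counted from the separated molecules, unless something else is named. On the order of the two barriers, the blind forecast that the trifluoromethyl member would have the lower barrier does not hold: the barrier in electronic energy above the separated molecules at ωB97M-V/def2-TZVP//B3LYP-D3(BJ)/def2-SVP in the gas phase for the trifluoromethyl member, 14.7 kcal/mol, is higher than that for the cyanomethyl member, 12.7 kcal/mol. The blind forecast of 2.0 kcal/mol for the gap by which the trifluoromethyl member would lie below the other, both barriers taken in electronic energy above the separated molecules at ωB97M-V/def2-TZVP//B3LYP-D3(BJ)/def2-SVP in the gas phase, came out 4.0 kcal/mol too large. In the calculation, the barrier in electronic energy above the separated molecules at ωB97M-V/def2-TZVP//B3LYP-D3(BJ)/def2-SVP in the gas phase of the cyanomethyl member lies 2.0 kcal/mol below that of the trifluoromethyl member.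

Each member's transition state comes next. By bond order is meant the Wiberg bond order in the IAO basis, by charge the IAO charge, at B3LYP-D3(BJ)/def2-SVP. The atoms to look at are C6, which carries the group that varies, and O3, its partner in the new bond. At these two atoms, the charge on C6 at the transition state of the cyanomethyl member, -0.08 e, is more positive than that at the transition state of the trifluoromethyl member, -0.16 e, and the charge on O3 at the transition state of the cyanomethyl member, -0.45 e, is more negative than that at the transition state of the trifluoromethyl member, -0.41 e. Beyond these two atoms, the two members are about the same in the share of its change in bond order that C5-C2 has made, the share of its change in bond order that O3-C6 has made, the charge on C5 and the charge on C2, all at the transition state.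

The end of the step is the ring as drawn in the two products. For this end point, the reaction energy in electronic energy between the separate, relaxed molecules of the two sides at ωB97M-V/def2-TZVP//B3LYP-D3(BJ)/def2-SVP in the gas phase for the trifluoromethyl member, -32.5 kcal/mol, is higher than that for the cyanomethyl member, -35.8 kcal/mol. A final comparison takes up the two barriers once more: the barrier in electronic energy above the separated molecules at B3LYP-D3(BJ)/def2-SVP in the gas phase for the cyanomethyl member, 7.1 kcal/mol, is lower than that for the trifluoromethyl member, 8.4 kcal/mol.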